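A: Take the step as drawn: `CC(=O)N1[CH2:9][CH:7]=[C:2](c2ccccc2Cl)[CH2:3]1>>CC(=O)n1[cH:9][cH:7][c:2](-c2ccccc2Cl)[cH:3]1.[H][H]`. At first sight the forecaster reasoned that H3 on C3 and H9 on C9 would leave in a single move across the ring as one hydrogen molecule.

B: As drawn, from left to right, this step is a loss of dihydrogen from a five-membered ring (a 1,4-elimination across the ring). What stands in that ring?

A: The ring has five members, with the acetyl group on nitrogen and the ortho-chlorophenyl group on C2. C7 and C2 share the double bond, while C3 and C9 flank the nitrogen. H9-C9 and C3-H3 break, and H9-H3 forms.

B: What did the forecaster make of the rest of the ring?

A: It reasoned that the double bond and the nitrogen lone pair would reorganize into a pyrrole sextet. The forecaster pictured a cyclic transition state with the two breaking bonds nearly alike.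

B: And what would the climb cost?

A: The forecaster judged that the cost would come from bending two carbon-hydrogen bonds toward each other across the ring. It reasoned that both would be partly lost before the gain from the sextet was available. From there the forecaster reasoned its way to a figure for the barrier.

B: And the lengths at the top?

A: The forecaster expected H9-C9 to be strongly stretched. It expected H9-H3 to be short already but still short of the finished molecule. It concluded that breaking and forming would stand at the same stage, and that the transition state would be central.

B: What does the optimised saddle point show for H9-C9?

A: The calculation runs from H9-C9 at 1.11 Å at the reactant end of the path to H9-C9 at 1.52 Å at the transition state. The forecast of 1.45 Å for H9-C9 is 0.07 Å shorter than the calculated value and counts as a hit.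

B: The bond that forms?

A: Here the computed path has H9-H3 at 0.76 Å at the product end of the path, and H9-H3 at 1.09 Å at the transition state. The forecast of 1.05 Å for H9-H3 is 0.04 Å shorter than the calculated value and counts as a hit.

B: And the remaining bond?

A: It runs from C3-H3 at 1.10 Å at the reactant end of the path to C3-H3 at 1.50 Å at the transition state. H9-C9 at the transition state, 1.52 Å, and C3-H3, 1.50 Å, are about the same.

B: How far has each bond come?

A: For that question, the bond orders are of Wiberg's kind, in the IAO basis and the charges are IAO charges, at B3LYP-D3(BJ)/def2-SVP. The three reacting bonds show an H9-H3 bond order of 0.41 at the transition state, an H9-C9 bond order of 0.47 and a C3-H3 bond order of 0.48. Inside the ring stand a C9-C7 bond order of 1.25, a C2-C3 bond order of 1.20 and a C7-C2 bond order of 1.56.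

B: As progress along the path?

A: H9-H3 has made 41% of its change in bond order. H9-C9 has made 50% of its change in bond order, and C3-H3 has made 48% of its change in bond order. The three forming and breaking bonds have made 46% of their change in bond order on average, and the calculation has a synchronicity of 0.94 at the transition state. On the look of the saddle point, the blind forecast that the transition state would be central holds: the saddle point is central.

B: Does the path come in stages?

A: Along the path the bonds change in one stage, and along the path H9-C9 and C3-H3 change together.

B: What do the departing hydrogens carry?

A: The computed charges run from H9 with a charge of 0.14 e at the reactant end of the path to H9 with a charge of 0.00 e at the transition state. The partner runs from H3 with a charge of 0.14 e at the reactant end of the path to H3 with a charge of 0.01 e at the transition state.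

B: Now the energies.

A: Throughout, energies are given in electronic energy with zero-point energy at M06-2X/def2-TZVP//B3LYP-D3(BJ)/def2-SVP in the gas phase and a barrier is counted from the reactant at its lowest located minimum, unless something else is named. Overall the step carries a reaction energy of 6.4 kcal/mol between the separate, relaxed molecules of the two sides, in electronic energy with zero-point energy at M06-2X/def2-TZVP//B3LYP-D3(BJ)/def2-SVP in the gas phase.

B: Does the medium move the climb?

A: At B3LYP-D3(BJ)/def2-SVP, in electronic energy, a conductor-like polarizable continuum model of acetonitrile in place of the gas phase raises the barrier, counted from the reactant at its lowest located minimum, by 1.1 kcal/mol. At B3LYP-D3(BJ)/def2-SVP, in electronic energy, the SMD (solvation model based on density) continuum model of toluene in place of the gas phase moves the barrier, counted from the reactant at its lowest located minimum, by 0.5 kcal/mol: the two values count as about the same.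

B: How high is the saddle point in the end?

A: Keeping the structures of the saddle point and of the minima on both sides as B3LYP-D3(BJ)/def2-SVP gave them, the barrier in electronic energy with zero-point energy above the reactant at its lowest located minimum in the gas phase is 51.8 kcal/mol at B3LYP-D3(BJ)/def2-SVP, 55.8 kcal/mol at M06-2X/6-311+G(d,p), 56.5 kcal/mol at ωB97X-D/6-311+G(d,p), 56.3 kcal/mol at ωB97X-D/def2-TZVP and 55.7 kcal/mol at M06-2X/def2-TZVP. The blind forecast of 44.0 kcal/mol for the barrier in electronic energy with zero-point energy above the reactant at its lowest located minimum at M06-2X/def2-TZVP//B3LYP-D3(BJ)/def2-SVP in the gas phase lies 11.7 kcal/mol under the calculated value.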